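`COC[C:6]1=[CH:8][CH:5]=[CH:4][C@:2]1(C)[CH:3]=O`

The reactant is a five-membered carbon ring with one saturated ring atom, C2, which carries a methyl group and a formyl group whose carbon is C3. The ring neighbours of C2 are C4 and C6, and C6 carries a methoxymethyl group. C6-C8 and C5-C4 are drawn as double bonds, and C8-C5 links them. The reaction as drawn is `COC[C:6]1=[CH:8][CH:5]=[CH:4][C@:2]1(C)[CH:3]=O>>COC[C@@:6]1([CH:3]=O)[CH:8]=[CH:5][CH:4]=[C:2]1C`. As drawn, from left to right, this step is a [1,5]-sigmatropic shift of an acyl group around a cyclopentadiene ring. C3-C6 forms and C3-C2 breaks. C2-C4 rises to a double bond and C8-C5 rises to a double bond; C6-C8 drops to a single bond and C5-C4 drops to a single bond. In the product, C6 carries the formyl group beside the methoxymethyl group, and C2 keeps its methyl group as a member of a ring double bond.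

The saddle point of this step and the minima on both sides were optimised at B3LYP-D3(BJ)/def2-SVP; every other level here is a single point on those geometries. How high is the barrier to carrying C3 across from C2 to C6? How far does that number differ from one level to the next? And where does the product lie relative to the reactant? Unless something else is named, barriers are counted from the reactant at its lowest located minimum and given in electronic energy, in the gas phase, at B3LYP-D3(BJ)/def2-SVP.

The shifts come first, one after another. With B3LYP-D3(BJ)/def2-SVP as the reference, B3LYP-D3(BJ)/def2-TZVP//B3LYP-D3(BJ)/def2-SVP moves the barrier, counted from the reactant at its lowest located minimum, by no more than 0.2 kcal/mol, in electronic energy in the gas phase: the two values count as about the same. Next in turn, with B3LYP-D3(BJ)/def2-SVP as the reference, M06-2X/6-311+G(d,p)//B3LYP-D3(BJ)/def2-SVP moves the barrier, counted from the reactant at its lowest located minimum, by no more than 0.7 kcal/mol, in electronic energy in the gas phase: the two values count as about the same. After that, with B3LYP-D3(BJ)/def2-SVP as the reference, M06-2X/6-31G(d)//B3LYP-D3(BJ)/def2-SVP moves the barrier, counted from the reactant at its lowest located minimum, by no more than 0.7 kcal/mol, in electronic energy in the gas phase: the two values count as about the same. Then, with B3LYP-D3(BJ)/def2-SVP as the reference, ωB97M-V/def2-TZVP//B3LYP-D3(BJ)/def2-SVP moves the barrier, counted from the reactant at its lowest located minimum, by no more than 0.7 kcal/mol, in electronic energy in the gas phase: the two values count as about the same. Finally, with B3LYP-D3(BJ)/def2-SVP as the reference, ωB97X-D/6-311+G(d,p)//B3LYP-D3(BJ)/def2-SVP moves the barrier, counted from the reactant at its lowest located minimum, by no more than 0.8 kcal/mol, in electronic energy in the gas phase: the two values count as about the same. With the shifts told, the barriers themselves come next, in the same order of levels. On the geometries optimised at B3LYP-D3(BJ)/def2-SVP, the saddle point's and those of the minima on both sides, the barrier in electronic energy above the reactant at its lowest located minimum in the gas phase comes to 13.0 kcal/mol at B3LYP-D3(BJ)/def2-SVP, 13.2 kcal/mol at B3LYP-D3(BJ)/def2-TZVP, 12.3 kcal/mol at M06-2X/6-311+G(d,p), 12.3 kcal/mol at M06-2X/6-31G(d), 13.7 kcal/mol at ωB97M-V/def2-TZVP and 13.8 kcal/mol at ωB97X-D/6-311+G(d,p).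

The two ends of the step remain to be set against each other. The calculation gives a reaction energy of -0.3 kcal/mol in electronic energy between the reactant and the product, each at its lowest located minimum at B3LYP-D3(BJ)/def2-SVP in the gas phase, and beside it stands a reaction energy of 0.2 kcal/mol in electronic energy between the reactant and the product, each at its lowest located minimum at B3LYP-D3(BJ)/def2-TZVP//B3LYP-D3(BJ)/def2-SVP in the gas phase. The next two levels yield a reaction energy of -0.4 kcal/mol in electronic energy between the reactant and the product, each at its lowest located minimum at M06-2X/6-311+G(d,p)//B3LYP-D3(BJ)/def2-SVP in the gas phase and a reaction energy of -0.4 kcal/mol in electronic energy between the reactant and the product, each at its lowest located minimum at M06-2X/6-31G(d)//B3LYP-D3(BJ)/def2-SVP in the gas phase. The remaining pair yields a reaction energy of 0.1 kcal/mol in electronic energy between the reactant and the product, each at its lowest located minimum at ωB97M-V/def2-TZVP//B3LYP-D3(BJ)/def2-SVP in the gas phase and a reaction energy of 0.0 kcal/mol in electronic energy between the reactant and the product, each at its lowest located minimum at ωB97X-D/6-311+G(d,p)//B3LYP-D3(BJ)/def2-SVP in the gas phase.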